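`C[N+:9](=[CH2:4])[N-:7]C(=O)C(F)(F)F.COC(=O)O[CH:5]=[CH2:8]`

To get from left to right you must make C4-C8 and N7-C5, and you must take C4-N9 and C8-C5 from double bonds down to single ones: `C[N+:9](=[CH2:4])[N-:7]C(=O)C(F)(F)F.COC(=O)O[CH:5]=[CH2:8]>>COC(=O)O[C@H:5]1[N:7](C(=O)C(F)(F)F)[N:9](C)[CH2:4][CH2:8]1`. As drawn, from left to right, this step is a 1,3-dipolar cycloaddition of an azomethine imine to an alkene.

What is the molecule on the left? Read it as a chain of three atoms: C4, N9 and N7. C4 is a methylene end, tied to N9 by the double bond, and N9 bears the formal positive charge and a methyl group. N7 bears the formal negative charge, and its other neighbour is the carbonyl carbon of a trifluoroacetyl group. And its partner? That is methyl vinyl carbonate, in which C8 is a methylene end and C5 carries one hydrogen and the oxygen of the methoxycarbonyloxy group. Which end meets which? The two methylene ends join each other, and N7 meets C5, the carbon that holds the oxygen. What do you get? A five-membered ring, in the order N7, N9, C4, C8, C5. Both formal charges are gone from the product, and C5 is now a stereocentre bearing hydrogen, oxygen, N7 and C8. At the saddle point the calculation has the exo shape, with the methoxycarbonyloxy group as the reference.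

Nothing was optimised in a solvent model: the gas-phase geometries are kept, and the energy in such a model is computed on them as they are; the barriers told here are electronic energies, all at B3LYP-D3(BJ)/def2-SVP; every barrier is taken from the separated molecules. For this step a barrier of 2.1 kcal/mol in the gas phase stands beside one of 4.0 kcal/mol in a conductor-like polarizable continuum model of toluene: a change of +1.9 kcal/mol. Taking the 222 counted steps of the class together, eight of ten shifts lie from +0.8 kcal/mol to +2.6 kcal/mol, around a median of +1.6 kcal/mol; this step is one of the counted; it lies within that span. Where a further step of this class comes in, its barrier in the gas phase plus 1.6 kcal/mol stands for the one in the conductor-like model of toluene, the margin being 1.0 kcal/mol (so far does the span reach from its median); the margin takes up the spread of the shift: how near a continuum model comes to a real solvent is another matter; at 1.0 kcal/mol the margin is over half of the median's 1.6 kcal/mol: the rule says which way the barrier shifts rather than how far. On the present step 2.1 kcal/mol plus 1.6 kcal/mol comes out at 3.7 kcal/mol; the barrier computed in the conductor-like model of toluene is 4.0 kcal/mol, a distance of 0.3 kcal/mol, inside the margin; had nothing been added, 1.9 kcal/mol would lie between the two. With the geometries unchanged, a better level, ωB97M-V/def2-TZVP, gives this step a gas-phase barrier of 9.7 kcal/mol.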